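`O=[C:6]1[CH:2]=[CH:7][C@H:1]1Oc1ccccc1>>O=[C:6]=[CH:2]/[CH:7]=[CH:1]\Oc1ccccc1`

`C[Si](C)(C)O[C@@H:1]1[CH:7]=[CH:2][C:6]1=O>>C[Si](C)(C)O/[CH:1]=[CH:7]\[CH:2]=[C:6]=O`

Read from left to right, both reactions drawn here are of one class: each is an electrocyclic ring opening of a cyclobutenone to a vinylketene.

Same core in both: a four-membered ring of C6, C2, C7 and C1. C6 is the carbonyl carbon, C2 and C7 share the ring double bond, and C1 is the saturated ring carbon, bonded to C6 and C7 and carrying one hydrogen and an oxygen substituent. The bond change is the same too. C6-C1 breaks and the ring opens. Nothing forms between atoms that were not already joined. As drawn, C6-C2 rises to a double bond, C7-C1 rises to a double bond, and C2-C7 drops to a single bond. The carbonyl oxygen stays on C6.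

The one thing changed is the group on C1. The phenoxy member has a phenyl ring on the oxygen; the trimethylsiloxy member has a silicon carrying three methyl groups there. In both, that oxygen is bonded directly to C1, an end of the bond that breaks, and it stays on C1 in the product. Products: open chains running C6, C2, C7, C1, with the ketene at the C6 end and the phenoxy or trimethylsiloxy group at the C1 end.

A gap is called only where it is larger than 1.0 kcal/mol; no structure is optimised anew for either level: the geometries are those of B3LYP-D3(BJ)/def2-SVP; the zero of both barriers is the reactant at its lowest located minimum; electronic energy and the gas phase hold for every barrier here.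

At B3LYP/def2-SVP, the phenoxy member has a barrier of 32.9 kcal/mol and the trimethylsiloxy member one of 34.8 kcal/mol; the gap is 1.9 kcal/mol, and the lower barrier is the phenoxy member's.

At B3LYP-D3(BJ)/def2-SVP one finds a barrier of 32.2 kcal/mol for the phenoxy member and of 34.1 kcal/mol for the trimethylsiloxy member, a gap of 1.9 kcal/mol with the phenoxy member as the lower.

The barriers move by -0.7 kcal/mol for the phenoxy member and by -0.7 kcal/mol for the trimethylsiloxy member between B3LYP/def2-SVP and B3LYP-D3(BJ)/def2-SVP: taken as the trimethylsiloxy member's barrier less the phenoxy member's, the gap is +1.9 kcal/mol before the change and after, no move to the tenth.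

Taking the counted pairs of the class together, 350 pairs of 307 reactions, by size, the median move is 0.6 kcal/mol for a barrier and 0.3 kcal/mol for a gap, and eight gaps of ten move by 0.7 kcal/mol or less; the order that is called at B3LYP/def2-SVP, in 221 pairs, stands at B3LYP-D3(BJ)/def2-SVP in 211, is turned round in none and is too close to call in 10; the count holds this pair too.

For a further pair of this class, the estimate of the gap at B3LYP-D3(BJ)/def2-SVP is the gap at B3LYP/def2-SVP, to within 0.7 kcal/mol in eight cases of ten; a single barrier is another matter: its median move, 0.6 kcal/mol, is at least twice the gap's, 0.3 kcal/mol; these numbers leave aside how near either level comes to the truth.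

Here the gap moves by 0.0 kcal/mol and so lies within the 0.7 kcal/mol that eight of ten keep; and the order stands: the lower barrier is the phenoxy member's at B3LYP/def2-SVP and at B3LYP-D3(BJ)/def2-SVP.

How often such an estimate holds was counted on some computed cases of the class; for further cases it may hold less often.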